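How high is the barrier when this amide turns about its central bond? Start with the drawing.

`c1(COc2ccc(C)cc2)scc([CH2:2][N:6]([C:8](=[O:3])[c:1]2c(F)ccc[cH:5]2)[CH2:7][CH:4](C)C)n1`

The carbonyl carbon C8 holds O3, N6 and C1, and C1 belongs to a benzene ring with a fluorine on the ring carbon beside it. N6 carries C2, a methylene leading to a thiazole ring, and C7, a methylene leading to the isopropyl group at C4. Further out, the thiazole carbon between its nitrogen and sulfur carries a methylene, then an oxygen, then a benzene ring with a methyl group opposite that oxygen. The moving part is C8-N6. What happens here is a rotation around the bond from carbon to nitrogen of a tertiary amide. Start and end are drawn alike, with no bond made or broken. The origin of geometries and energies is OrbMol v2 (a neural network potential). A forecast came first, made from the drawing and the motion alone.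

The forecaster began from the lone pair on N6, which runs into the carbonyl and gives C8-N6 partial double-bond character, and took the barrier to be mainly the resonance lost when the turn breaks that overlap. The forecaster pictured the bond stretching toward a single length as N6 pyramidalised at the saddle. The aryl ring on C8 seemed to donate a little into the carbonyl and compete with nitrogen, though the ortho fluorine twisted it out of the amide plane, which weakened that competition while leaving the ring to crowd whichever nitrogen substituent sat syn to it. With C2 bearing the thiazole and C7 bearing the isopropyl group, the planar ground state looked strained, and rotation relieved that strain, which took the barrier below that of a simple amide. The electron-withdrawing fluorine, by making the carbonyl slightly more accepting, was thought to nudge the barrier up a little. With no polar surroundings the planar form got no stabilisation, which kept the barrier lower than in a polar medium, and the saddle with the nitrogen lone pair pointing away from the oxygen seemed the better of the perpendicular forms. Weighing all this, the forecaster committed to a barrier somewhat under that of a simple amide and an axis at a nearly single length.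

Gas-phase electronic energy is meant, measured from the first minimum. The path crosses a barrier of 16.2 kcal/mol. The path started from one initial conformer. On the barrier the forecaster offered 14.5 kcal/mol, which is 1.7 kcal/mol too low. End minus start is 0.1 kcal/mol, too little to call one the lower. The potential was built to copy ωB97M-V/def2-TZVPD. C8-N6 runs from 1.36 Å in the form it leaves to 1.44 Å at the transition state and to 1.36 Å in the form it reaches. The forecast of 1.44 Å for the axis at the saddle point met the computed value. At the saddle point the sum of the three bond angles at N6 comes to about 335°; it is 360° in the form it leaves and 360° in the form it reaches.

Now follow the substituents on N6 as they travel around the axis. In the form it leaves the torsion angle O3-C8-N6-C2 is about -5°, at the transition state 62°, in the form it reaches about -175°. The dihedral angle O3-C8-N6-C7 goes from about 180° through -65° in the transition structure to about 0°. The side of O3 is held by C2 in the form it leaves and by C7 in the form it reaches. At the transition state C2 and C7 straddle the carbonyl plane and lean toward O3.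

Then look outward along the branches. N6-C7 turns as well on the way. In the form it leaves the torsion C2-N6-C7-C4 is about 105°, at the saddle point 168°, in the form it reaches about 100°. C8-C1 turns as well on the way. In the form it leaves the twist about C8-C1 (zero when flat) is about 70°, at the saddle point about 20°, in the form it reaches about 60°. C8-C1 runs from 1.51 Å through 1.49 Å in the transition state to 1.51 Å. Only one of the two ways over the top was computed.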